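The bond to be made and the bond to be broken can be read from the reaction as drawn, `C[C:4]#[N+:3][N-:7][C:1]1=[C:5]([CH3:10])CCCC1>>C/[CH:4]=[N:3]/[N:7]=[C:1]1/CCCC[C:5]1=[CH2:10]`: H10-C4 forms and H10-C10 breaks. As drawn, from left to right, this step is a [1,6] shift of hydrogen from a methyl group, cis to the dipole on the far carbon of the vinyl group, to the nitrile carbon of an N-vinyl nitrile imine, giving an azine. This shift is one of two rival steps of this nitrile imine, and this calculation does not show it to beat the other, ring closure to a 4H-pyrazole. The reactant is a neutral molecule with separated formal charges: N3 carries the positive charge and N7 the negative one. A triple bond joins C4 to N3, and C4 also carries a methyl group. N7 is bonded to C1, a member of a six-membered carbocycle, and C1 is joined by a double bond to C5, the neighbouring ring carbon. C5 carries the methyl carbon C10, whose three hydrogens include H10. The other four ring atoms are methylene groups. The product is an azine with no formal charges, and its chain runs from C4 through N3 and N7 to C1. H10 passes from C10 to C4, which then bears the former H10 and the methyl group. N3-C4 is a double bond on the product side, where it was triple in the reactant. C1-N7 rises to a double bond, C5-C1 drops to a single bond, and C10-C5 rises to a double bond, with C10 now an exocyclic methylene end. The energies are electronic, in the gas phase; a reaction energy is the difference between the reactant and the product, each at its lowest located minimum; both levels are run on one set of geometries, from B3LYP-D3(BJ)/def2-SVP. For this step the calculation gives a reaction energy of -22.1 kcal/mol at M06-2X/def2-TZVP and of -26.1 kcal/mol at ωB97M-V/def2-TZVP; that is a shift of -4.0 kcal/mol. Among the 99 steps counted for this class, the median shift is -3.7 kcal/mol and eight of ten fall between -5.1 kcal/mol and -2.9 kcal/mol; this step, one of those counted, lies inside that span. For a further step of this class, the estimate of the reaction energy at ωB97M-V/def2-TZVP is the value at M06-2X/def2-TZVP less 3.7 kcal/mol, usually to within 1.4 kcal/mol (how far that span reaches from its median); that margin is on the change of level alone. On this step: -22.1 kcal/mol less 3.7 kcal/mol gives -25.8 kcal/mol; at ωB97M-V/def2-TZVP the calculation gives -26.1 kcal/mol, 0.3 kcal/mol away, inside the margin; taken over unchanged, the value at M06-2X/def2-TZVP would lie 4.0 kcal/mol from the one at ωB97M-V/def2-TZVP.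

How often such an estimate holds was counted on some computed cases of the class; for further cases it may hold less often.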